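`[CH:7]#[CH:9].N#CC[S:6][OH:3]>>N#CC[S@@:6]([CH:9]=[CH2:7])=[O:3]`

`[CH:7]#[CH:9].c1cncc([S:6][OH:3])c1>>c1cncc([S@:6]([CH:9]=[CH2:7])=[O:3])c1`

Taken from left to right as drawn, each of the two reactions is a syn addition of a sulfenic acid to an alkyne over five centres, giving the vinyl sulfoxide.

A single change separates the two reactions: the group on S6 is cyanomethyl in the cyanomethyl member and 3-pyridyl in the 3-pyridyl member. On the left-hand side of each member stand two molecules: the alkyne, with C7 and C9 joined by a triple bond, and the sulfenic acid, in which S6 carries O3 and O3 carries H3. On the right-hand side stands one molecule, the vinyl sulfoxide, in which S6 carries O3 and C9, and C7 bears the former H3. The right-hand side has two bonds that the left-hand side lacks, C7-H3 and C9-S6, and O3-H3 is gone. C7-C9 is drawn triple on the left-hand side and double on the right-hand side. The sulfur-oxygen bond is drawn single on the left-hand side and double on the right-hand side. The changed group sits on S6 itself, on both sides of each reaction, and S6 is an atom whose bonds change. In the cyanomethyl member a methylene carbon is bonded to S6, and the cyano group stands on that carbon. In the 3-pyridyl member a carbon of the six-membered ring is bonded to S6, and the ring nitrogen stands two bonds from that carbon.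

One definition serves both members: right-hand side less left-hand side, taken between the separate, relaxed molecules of the two sides; reactants and products keep the structures optimised at B3LYP-D3(BJ)/def2-SVP, where their harmonic frequencies are computed as well; only the kind of energy changes; level and medium stay B3LYP-D3(BJ)/def2-SVP and the gas phase; a difference of 1.0 kcal/mol or less is too close to call; above that, the lower reaction energy is the more negative or less positive one; in the free energies the temperature is 298.15 K and each molecule is an ideal gas at 1 atm; two molecules end as one in both reactions: translation and rotation are given up for vibration, a loss of entropy that the free energy counts and the electronic energy does not.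

The reaction energies in electronic energy are -27.3 kcal/mol (the cyanomethyl member) and -25.9 kcal/mol (the 3-pyridyl member); the difference comes to 1.4 kcal/mol, and the lower value belongs to the cyanomethyl member.

The cyanomethyl member's reaction energy in free energy amounts to -14.3 kcal/mol, the 3-pyridyl member's to -12.8 kcal/mol, so that the cyanomethyl member lies 1.5 kcal/mol lower.

Subtracting the cyanomethyl member's reaction energy from the 3-pyridyl member's gives the energy of a formal exchange: the 3-pyridyl member's reaction forwards, the cyanomethyl member's backwards.

Between electronic energy and free energy the shifts in reaction energy are +13.0 kcal/mol for the cyanomethyl member, +13.1 kcal/mol for the 3-pyridyl member; that takes the difference from +1.4 kcal/mol to +1.5 kcal/mol: a change of 0.1 kcal/mol.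

For this class the count runs over 279 pairs, which draw on 200 reactions: the median shift of a reaction energy is 14.5 kcal/mol in size, the median change of a difference 0.4 kcal/mol; eight in ten differences change by 0.7 kcal/mol or less; of 191 pairs with a lower member in electronic energy, that member is still the lower in free energy in 178, the other one in none, and the call is too close in 13; the pairs counted for the class include this pair.

Given a further pair from this class, the difference in free energy can be put equal to the one in electronic energy, a rule that is off by 0.7 kcal/mol or less eight times out of ten; of the 191 ranked pairs the ranking survives in 178; a difference changes by 0.4 kcal/mol in the median, a reaction energy on its own shifts by 14.5 kcal/mol: at least twice as much; the accuracy of the harmonic treatment is not what these counts test.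

In this pair the difference changes by 0.1 kcal/mol, within the rule's 0.7 kcal/mol; and the cyanomethyl member keeps the lower reaction energy from electronic energy to free energy.

How often such an estimate holds was counted on some computed cases of the class; for further cases it may hold less often.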